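In `C[CH:8]=[O:9].C=[C:1](C)[CH2:6][NH2:7]>>[NH:7]=[CH2:6].C=[C:1](C)[CH:8](C)[OH:9]`, a methyl group and a hydrogen sit on the carbonyl carbon C8 of the aldehyde, and the primary amine carries its nitrogen N7 on the methylene carbon C6, which stands next to the alkene carbon C1. Sorted by what happens to the bonds, this step stands with steps that start from two molecules, from a public data set, recomputed alike, in which likewise a carbon-carbon bond forms, a hydrogen-oxygen bond forms, a carbon-carbon bond breaks, a hydrogen-nitrogen bond breaks, a carbon-nitrogen single bond becomes a double bond and a carbon-oxygen double bond becomes a single bond. In the steps of one class the same bonds change and the same ones share an atom; the members have at most 10 non-hydrogen atoms. C1 itself bears a methyl group and, through a double bond, a terminal methylene group. N7 carries two hydrogens, one of them H7, and O9 is bonded to C8 alone. On the carbon skeleton, C8-C1 forms and C1-C6 breaks, which detaches C6 and N7 from the allyl frame. H7 is handed from nitrogen to oxygen: N7-H7 breaks and O9-H7 forms. C6-N7 rises to a double bond, and C8-O9 drops to a single bond. At the saddle point the reacting atoms C1, C6, N7, H7, O9 and C8 form a ring of six atoms. The products are methanimine, in which C6 now bears only N7 and its two hydrogens, and an allylic alcohol, in which C8 bears the methyl group, a hydrogen, the hydroxyl oxygen O9 and the new neighbour C1. Counted from the separated molecules: electronic energies, gas phase, geometries from B3LYP-D3(BJ)/def2-SVP throughout. This step's barrier reads 57.9 kcal/mol at M06-2X/def2-TZVP and 59.5 kcal/mol at ωB97M-V/def2-TZVP, a move by +1.6 kcal/mol. The 98 steps of its class computed alike show +1.6 kcal/mol in the median for that change, eight of ten between +0.6 kcal/mol and +2.7 kcal/mol: this step lies inside that span. The rule to carry over to a next step of this class computed alike: barrier at M06-2X/def2-TZVP plus the class's median gives the barrier at ωB97M-V/def2-TZVP, within 1.1 kcal/mol for eight of ten or more of the steps counted. With nothing added this step's barriers at M06-2X/def2-TZVP and at ωB97M-V/def2-TZVP lie 1.6 kcal/mol apart; adding the median gives 59.5 kcal/mol and leaves 0.0 kcal/mol: within the allowance. This step is one of the 98 steps counted.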